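Notes to self on the four-way fork of this cycloaddition, structures first. The diene is `C/[CH:1]=[CH:9]/[CH:6]=[CH2:2]`: a methyl group sits on C1, while C2 at the other end is a plain methylene carbon, and C9 and C6 are the inner pair. The dienophile is `N#C/[CH:4]=[CH:7]/Cl`: the cyano group sits on C4, the chlorine on C7, and the two are drawn trans across C4-C7.

The diene has two ends and so has the dienophile, which gives two pairings. In the meta pairing the new bonds are C2-C4 and C1-C7, putting the methyl carbon next to the chlorine carbon in the ring. In the ortho pairing the new bonds are C2-C7 and C1-C4, putting the methyl carbon next to the cyano carbon. Each pairing comes in an endo and an exo form, hence four paths: endo meta to `C[C@@H]1C=CC[C@H](C#N)[C@H]1Cl`, endo ortho to `C[C@H]1C=CC[C@H](Cl)[C@H]1C#N`, exo ortho to `C[C@H]1C=CC[C@@H](Cl)[C@@H]1C#N`, exo meta to `C[C@H]1C=CC[C@H](C#N)[C@H]1Cl`. Every product is a cyclohexene with the remaining double bond between the former inner carbons of the diene. At each transition state the reacting atoms form a ring of six atoms.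

What would one guess from the drawings alone? The forecaster reasoned that the methyl group would push electron density toward the unsubstituted diene end. It thought that the cyano group would make the chlorine-bearing carbon the electrophilic end of the dienophile. The ortho pairing should then be the good orbital match, and the forecaster argued that the chlorine would be too weak a director to overturn it. Both ortho paths were therefore expected to have lower barriers than both meta paths. Within each pairing the forecaster expected that the cyano group would give endo a small advantage. It judged that exo meta would have neither help and would end up with the highest barrier.

Geometry before energies, one path at a time. For endo meta, C2-C4 at the transition state of the endo meta path, 2.26 Å, and C1-C7, 2.24 Å, are about the same. Convention for what comes next: charges are IAO charges and bond orders are Wiberg bond orders in the IAO basis, at B3LYP-D3(BJ)/def2-SVP. On progress, at the transition state of the endo meta path, C1-C7 and C2-C4 are about equally far along. Turning to endo ortho, C2-C7 at the transition state of the endo ortho path, 2.17 Å, is shorter than C1-C4, 2.37 Å. For exo ortho, C1-C4 at the transition state of the exo ortho path, 2.45 Å, is longer than C2-C7, 2.10 Å. For exo meta, C1-C7 at the transition state of the exo meta path, 2.17 Å, is shorter than C2-C4, 2.36 Å. As to where the saddle points lie along the way, the transition state is early in all four paths.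

A look at the charges on the two dienophile carbons, path by path. The endo meta saddle point carries -0.19 e on C4 at the transition state of the endo meta path and -0.14 e on C7. The exo ortho one carries -0.22 e on C4 at the transition state of the exo ortho path and -0.10 e on C7.

Now energies. Convention, to remember when rereading: barriers are counted from the separated molecules; unless something else is named they are given in electronic energy, in the gas phase, at ωB97M-V/def2-TZVP//B3LYP-D3(BJ)/def2-SVP. The ranking of the four: the blind forecast that the barriers would rise in the order the endo ortho path, the exo ortho path, the endo meta path and the exo meta path stays open: the calculation does not settle it: in rising order of the barrier in electronic energy above the separated molecules at ωB97M-V/def2-TZVP//B3LYP-D3(BJ)/def2-SVP in the gas phase: the exo ortho path, 18.7 kcal/mol, and the endo ortho path, 19.2 kcal/mol, and the endo meta path, 19.4 kcal/mol, and the exo meta path, 19.4 kcal/mol, about the same. The whole set spans a range of 0.7 kcal/mol between the lowest and the highest value of the barrier in electronic energy above the separated molecules at ωB97M-V/def2-TZVP//B3LYP-D3(BJ)/def2-SVP in the gas phase in the series. For the two ortho paths, the barrier in electronic energy above the separated molecules at ωB97M-V/def2-TZVP//B3LYP-D3(BJ)/def2-SVP in the gas phase of the endo ortho path and that of the exo ortho path lie 0.5 kcal/mol apart, which counts as about the same. On the verdict, the exo ortho path and the endo ortho path lie too close to name a winner.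

Product side, for completeness: in rising order of the reaction energy in electronic energy between the separate, relaxed molecules of the two sides at ωB97M-V/def2-TZVP//B3LYP-D3(BJ)/def2-SVP in the gas phase: the endo ortho path, -48.2 kcal/mol, and the exo ortho path, -48.0 kcal/mol, and the exo meta path, -47.8 kcal/mol, and the endo meta path, -47.6 kcal/mol, about the same.

One more check for my own reference is the barrier at the level of the geometry itself. Endo meta has a 13.3 kcal/mol barrier in electronic energy above the separated molecules at B3LYP-D3(BJ)/def2-SVP in the gas phase on the endo meta path. Endo ortho has a 13.1 kcal/mol barrier in electronic energy above the separated molecules at B3LYP-D3(BJ)/def2-SVP in the gas phase on the endo ortho path. Exo ortho has a 12.6 kcal/mol barrier in electronic energy above the separated molecules at B3LYP-D3(BJ)/def2-SVP in the gas phase on the exo ortho path. Exo meta has a 13.4 kcal/mol barrier in electronic energy above the separated molecules at B3LYP-D3(BJ)/def2-SVP in the gas phase on the exo meta path.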